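Notes to self, the step as drawn: `COC(OC)/[CH:2]=[CH:9]/[CH2:8][O:3][C:6](C(Cl)(Cl)Cl)=[NH:4]>>COC(OC)[C@H:2]([CH:9]=[CH2:8])[NH:4][C:6](C(Cl)(Cl)Cl)=[O:3]`. Groups at the reacting atoms come straight off the drawing. C2 is an alkene carbon with one hydrogen, and its other neighbour is a carbon bearing two methoxy groups. C9, its partner across the double bond, has one hydrogen and joins C2 to C8. C8 is a methylene carbon, and it holds O3. O3 links C8 to C6. C6 carries the trichloromethyl group and is double-bonded to N4, and N4 has one hydrogen. N4 and C2 stand at the two ends of this chain, and the reactant has no bond between them.

As drawn, from left to right, this step is a [3,3]-sigmatropic rearrangement of an allylic imidate to an amide (the Overman type).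

Now the bonds, going round once. N4-C2 forms, joining those two ends. O3-C8 breaks. C6-O3 rises to a double bond, and N4-C6 drops to a single bond. On the carbon side, C8-C9 rises to a double bond, and C9-C2 drops to a single bond. At the saddle point the reacting atoms N4, C6, O3, C8, C9 and C2 form a ring of six atoms, a chair. New in the product: C2 is a stereocentre bearing N4, the alkene ends in the methylene carbon C8, and C6 is an amide carbonyl carbon.

Measured from the reactant at its lowest located minimum, the two barriers share one level, B3LYP-D3(BJ)/def2-SVP in the gas phase, which also gave geometries and harmonic frequencies; in this class one molecule passes through the saddle point. No vibration is ever at rest; what all of them keep at absolute zero is the zero-point energy, and its change enters the barrier. In electronic energy the barrier is 27.1 kcal/mol, with zero-point energy 25.8 kcal/mol: this step's correction comes to -1.3 kcal/mol. The class is counted over 226 steps: their median correction is -1.2 kcal/mol, and four in five of them fall between -1.7 kcal/mol and -0.9 kcal/mol; the step told here lies inside that range. On a further step of the class take 1.2 kcal/mol off the electronic barrier and keep a margin of 0.5 kcal/mol: that held in at least four of five counted steps. 27.1 kcal/mol less 1.2 kcal/mol leaves 25.9 kcal/mol; computed: 25.8 kcal/mol; the gap, 0.1 kcal/mol, lies inside the margin.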